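`C[c:6]1[n:3][n:8][n:1](-c2ccc(-c3cccc(F)c3)cc2)[n:2]1`

Begin with what you can read off the drawing. The ring has five atoms: four nitrogens and one carbon, C6. C6 carries a methyl group. N1 carries an aryl group, a benzene ring that bears a second benzene ring, and that outer ring holds a fluorine. N2 sits between N1 and C6. N3 and N8 are joined to each other on the other side of the ring, with N3 bonded to C6 and N8 bonded to N1.

Here is the step as drawn: `C[c:6]1[n:3][n:8][n:1](-c2ccc(-c3cccc(F)c3)cc2)[n:2]1>>C[C:6]#[N+:2][N-:1]c1ccc(-c2cccc(F)c2)cc1.[N:3]#[N:8]`. As drawn, from left to right, this step is a loss of dinitrogen from a 2,5-disubstituted tetrazole to a nitrile imine.

Which bonds must go? C6-N3 breaks and N1-N8 breaks, and N3 and N8 leave as the dinitrogen molecule. C6, N2 and N1 stay as a chain that keeps the methyl and aryl groups.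

How costly should this be, if all you have is the structures? The forecaster reasoned that the step should cost a lot since a ring must be broken and a high-energy dipole must be made. It expected the aryl group on N1 to lower that cost somewhat by taking up negative charge.

What about the sequence? The forecaster judged N1-N8 to be the weaker bond, so it expected N1-N8 to stretch first. C6-N3 should then follow in the same motion, and the path should have a single stage.

How far along should the transition state lie? The forecaster reasoned that the step should cost energy overall, and it expected a late transition state with both bonds stretched and the dinitrogen unit nearly formed.

Now follow the path, with its conventions set out. The bond orders are of Wiberg's kind, in the IAO basis and the charges are IAO charges. The level is B3LYP-D3(BJ)/def2-SVP in the gas phase and the energies are given in electronic energy, unless something else is named; a barrier is counted from the minimum at the reactant end of the path.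

Put your finger on C6-N3 and N1-N8: 24% into the stretch of the path in which the bonds change, the electronic energy at B3LYP-D3(BJ)/def2-SVP in the gas phase stands at 26.7 kcal/mol above the minimum at the reactant end of the path; C6-N3 is 1.40 Å long (bond order 1.14), N1-N8 is 1.81 Å long (0.74).

Where does the transition state lie? The transition state lies at 60% of the stretch of the path in which the bonds change. The blind forecast that the transition state would be late holds: judged by how far the bond changes have come, the transition state is late.

How high is that point? The climb to it comes out as a 38.7 kcal/mol barrier in electronic energy above the minimum at the reactant end of the path at B3LYP-D3(BJ)/def2-SVP in the gas phase. Beside it stands a 46.5 kcal/mol barrier in electronic energy above the minimum at the reactant end of the path at ωB97M-V/def2-TZVP//B3LYP-D3(BJ)/def2-SVP in the gas phase. On the height, the blind forecast of 40.0 kcal/mol for the barrier in electronic energy above the minimum at the reactant end of the path at B3LYP-D3(BJ)/def2-SVP in the gas phase came out 1.3 kcal/mol too high, which counts as a hit.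

Do the two bonds change at once or one after the other? The blind forecast that N1-N8 would change before C6-N3 along the path holds: along the path C6-N3 lags behind N1-N8. Put in numbers, N1-N8 is half changed at 31% of the stretch of the path in which the bonds change, and C6-N3 is half changed at 55% of that stretch. As for the shape of the path, the blind forecast that the path would run in one stage holds: along the path the bonds change in one stage.

Stay with C6-N3 and N1-N8 past the saddle point: 99% into the stretch of the path in which the bonds change, the electronic energy at B3LYP-D3(BJ)/def2-SVP in the gas phase stands at 25.9 kcal/mol above the minimum at the reactant end of the path; C6-N3 is 2.44 Å long (bond order 0.07), N1-N8 is 2.50 Å long (0.07).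

Mind you, the point at 99% of that stretch is not the path's end: its energy stands 7.9 kcal/mol above the minimum at the product end of the path. The calculation finds a reaction energy in electronic energy between the minima at the two ends of the path at B3LYP-D3(BJ)/def2-SVP in the gas phase that comes to 18.0 kcal/mol.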